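`FC(F)[C:8]#[N+:2][S-:7].C[CH:1]=[O:5]`

On the left side, C8 of the nitrile sulfide `FC(F)[C:8]#[N+:2][S-:7]` carries a difluoromethyl group and is triply bonded to N2, which is joined to S7; the formal charges are plus on N2 and minus on S7. In acetaldehyde, `C[CH:1]=[O:5]`, the carbonyl carbon C1 carries a methyl group and a hydrogen and is double-bonded to O5. The right side is `C[C@@H:1]1[C:8](C(F)F)=[N:2][S:7][O:5]1`, a neutral molecule that contains a five-membered ring. As drawn, from left to right, this step is a 1,3-dipolar cycloaddition of a nitrile sulfide to a carbonyl group. This way round is one of two ways in which these two partners could add; calculation alone does not settle which way such partners take in an experiment. Two bonds are new on the product side: C8-C1 forms between the nitrile carbon and the carbonyl carbon, and S7-O5 forms between the sulfur and the carbonyl oxygen. No bond is lost entirely. C8-N2, triple in the reactant, is drawn double in the ring, and C1-O5 drops to a single bond. C1 has four different neighbours in the product and is drawn with one configuration. All energies are electronic energies in the gas phase; one set of geometries, optimised at B3LYP-D3(BJ)/def2-SVP, serves both levels; reaction energies are differences between the separate, relaxed molecules of the two sides. For this step the calculation gives a reaction energy of -23.5 kcal/mol at B3LYP-D3(BJ)/def2-SVP and of -34.8 kcal/mol at ωB97M-V/def2-TZVP; that is a shift of -11.3 kcal/mol. Among the 63 steps counted for this class, the shift has its median at -8.3 kcal/mol; -10.0 kcal/mol to -6.9 kcal/mol holds eight of ten; not among those counted, this step lies under that span. With a further step of this class in hand, the class's rule gives its reaction energy at ωB97M-V/def2-TZVP as the one at B3LYP-D3(BJ)/def2-SVP less 8.3 kcal/mol, give or take 1.7 kcal/mol (how far the span above reaches from its median); the margin tells how well the one level can stand in for the other in this class, not how accurate either is. Worked on this step, -23.5 kcal/mol less 8.3 kcal/mol makes -31.8 kcal/mol, against -34.8 kcal/mol at ωB97M-V/def2-TZVP; 3.0 kcal/mol apart, outside the margin.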